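Two bonds have to form when `CN(C)C(=O)[CH:8]=[N+:4]=[N-:6]` meets `C[C:9]#[C:3]c1ccoc1`: one from C8 and one from N6, each to a carbon of the triple bond C3-C9. None of the drawn bonds has to break outright. C8-N4 drops to a single bond, and C3-C9 goes from a triple to a double bond. C8, N4, N6, C3 and C9 then make up a ring of five atoms.

In the diazo compound, C8 carries one hydrogen and the dimethylamide group, and N6 is the terminal nitrogen. In the alkyne, C3 carries the furan ring and C9 carries the methyl group. The two ends of the triple bond differ, and the diazo unit can meet them in two ways. Path 2 joins C8 to C3 and N6 to C9: `CN(C)C(=O)[CH:8]=[N+:4]=[N-:6].C[C:9]#[C:3]c1ccoc1>>CN(C)C(=O)[C@@H:8]1[N:4]=[N:6][C:9](C)=[C:3]1c1ccoc1`. In its product the furan-bearing carbon stands beside C8 and the methyl-bearing carbon beside N6. Path 1 joins C8 to C9 and N6 to C3: `CN(C)C(=O)[CH:8]=[N+:4]=[N-:6].C[C:9]#[C:3]c1ccoc1>>CN(C)C(=O)[C@H:8]1[N:4]=[N:6][C:3](c2ccoc2)=[C:9]1C`. In its product the positions are exchanged, with the methyl-bearing carbon beside C8 and the furan-bearing carbon beside N6.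

On both paths the reacting atoms form a ring of five atoms at the transition state, and the arrangement is s-trans, with the oxygen of the carbonyl group on C8 on the side of its bond to C8 away from the double bond C8-N4. Progress along each path can be followed by bond order, and the bond orders are of Wiberg's kind, in the IAO basis, at B3LYP-D3(BJ)/def2-SVP. How far have the new bonds come at each transition state? For the pairing of C8 with C3, C8-C3 has covered 30% of the way to its product bond order at the transition state of path 2, and N6-C9 has covered 24% of the way to its product bond order. For the pairing of C8 with C9, C8-C9 has covered 31% of the way to its product bond order at the transition state of path 1, and N6-C3 has covered 23% of the way to its product bond order.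

Which of the two barriers is the smaller, and by how much? What follows is electronic energy at ωB97M-V/def2-TZVP on geometries from B3LYP-D3(BJ)/def2-SVP in the gas phase, with each barrier counted from the separated molecules, wherever nothing else is named. In the calculation, from path 1 to path 2 the barrier in electronic energy above the separated molecules at ωB97M-V/def2-TZVP//B3LYP-D3(BJ)/def2-SVP in the gas phase goes down by 1.4 kcal/mol, from 22.4 kcal/mol to 21.0 kcal/mol. Path 2 is favoured over path 1, of the paths computed.

What sets the two transition states apart? As for their position along the paths, the transition state is early in both paths. As for the forming bonds, the two paths are about the same in the mean share of their change in bond order that the two forming bonds have made and the synchronicity, all at the transition state.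

The two products are isomers, each with the five-membered ring drawn above. For these products, the reaction energy in electronic energy between the separate, relaxed molecules of the two sides at ωB97M-V/def2-TZVP//B3LYP-D3(BJ)/def2-SVP in the gas phase on path 2, -51.7 kcal/mol, is lower than that on path 1, -50.6 kcal/mol. The optimised transition states also carry an energy at the method of their own geometries: the barrier in electronic energy above the separated molecules at B3LYP-D3(BJ)/def2-SVP in the gas phase on path 2, 15.6 kcal/mol, is lower than that on path 1, 17.4 kcal/mol.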